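`N#C[C:7]1=[C:2](C2OCCO2)[C@@H:5]2O[C@H:6]1[CH:8]=[CH:9]2`

Start with what you can read off the drawing. A cyano group sits on C7, a dioxolanyl group sits on C2, and those two carbons share a double bond: `N#C[C:7]1=[C:2](C2OCCO2)[C@@H:5]2O[C@H:6]1[CH:8]=[CH:9]2>>N#C[c:7]1[c:2](C2OCCO2)[cH:5]o[cH:6]1.[CH:9]#[CH:8]`. C5 is bonded to C2, and C6 is bonded to C7, so each group sits one atom from a bridgehead. The bridgeheads C5 and C6 are linked through the ring oxygen and also through the unsubstituted bridge C8 and C9. The step drawn here, read from left to right, is a retro-Diels-Alder loss of an alkyne from a 7-oxanorbornadiene to a furan. Two bonds break, C5-C9 and C6-C8. C8 and C9 leave as `C#C`, and the other fragment is the furan `N#Cc1cocc1C1OCCO1`.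

What would you expect from the structures alone? The forecaster reasoned that C5-C9 and C6-C8 would break in a single event, with electrons flowing into the new triple bond and the furan ring. It expected one transition state and no intermediate on a path of one stage. The groups on C2 and C7 should be spectators to the cleavage, but they would set a small asymmetry. The forecaster reasoned that the cyano group would lower the energy of the C2-C7 double bond. It argued that C6-C8 could donate into that double bond through C7, so C6-C8 should lengthen ahead of C5-C9, but it was probably mistaken to take C7 as the better acceptor, since the cyano group makes the far carbon, C2, the electrophilic end. The forecaster expected the gain of the furan ring to offset the cost of the two broken bonds, so the transition state should be central. The forecaster thought the oxygen bridge and the incipient furan would lower the barrier, and it guessed a figure from the structures alone.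

Now we follow the path. Energies are given in electronic energy at B3LYP-D3(BJ)/def2-SVP in the gas phase and a barrier is counted from the minimum at the reactant end of the path, unless something else is named. Charges are IAO charges and bond orders are Wiberg bond orders in the IAO basis.

Keep your eye on C5-C9 and C6-C8. 23% into the stretch of the path in which the bonds change, the electronic energy at B3LYP-D3(BJ)/def2-SVP in the gas phase stands at 23.4 kcal/mol above the minimum at the reactant end of the path; C5-C9 is 1.88 Å long (bond order 0.75), C6-C8 is 1.84 Å long (0.78).

Where does the transition state lie? The transition state lies at 53% of the stretch of the path in which the bonds change. The blind forecast that the transition state would be central does not hold: judged by how far the bond changes have come, the transition state is late.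

How high is the barrier? The calculation finds a barrier of 42.8 kcal/mol above the minimum at the reactant end of the path, in electronic energy at ωB97M-V/def2-TZVP//B3LYP-D3(BJ)/def2-SVP in the gas phase. Beside it stands a barrier of 38.3 kcal/mol above the minimum at the reactant end of the path, in electronic energy at B3LYP-D3(BJ)/def2-SVP in the gas phase. The blind forecast of 33.0 kcal/mol for the barrier in electronic energy above the minimum at the reactant end of the path at B3LYP-D3(BJ)/def2-SVP in the gas phase proved 5.3 kcal/mol too low.

Do the two bonds change together or one after the other? C5-C9 and C6-C8 are about equally far along at the transition state. C5-C9 reaches half of its change at 44% of the stretch of the path in which the bonds change, and C6-C8 reaches half of its change at 47% of that stretch. The blind forecast that C6-C8 would change before C5-C9 along the path stays open: the calculation does not settle it.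

How many stages does the path have? The forecast that the path would run in one stage holds: the path has a single stage.

Look once more at C5-C9 and C6-C8. 96% into the stretch of the path in which the bonds change, the electronic energy at B3LYP-D3(BJ)/def2-SVP in the gas phase stands at 23.6 kcal/mol above the minimum at the reactant end of the path; C5-C9 is 2.59 Å long (bond order 0.06), C6-C8 is 2.58 Å long (0.06). From the point at 96% of that stretch the energy has 13.3 kcal/mol yet to fall to the minimum at the product end of the path. In the calculation the step has a 10.3 kcal/mol reaction energy between the minima at the two ends of the path, in electronic energy at B3LYP-D3(BJ)/def2-SVP in the gas phase.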